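`COc1cccc(/[C:8](C)=[S+:5]/[O-:4])c1.FC(F)(F)[C:7]#[CH:2]>>COc1cccc([C@@:8]2(C)[S:5][O:4][CH:2]=[C:7]2C(F)(F)F)c1`

`CC(C)C/[C:8](C)=[S+:5]/[O-:4].FC(F)(F)[C:7]#[CH:2]>>CC(C)C[C@@:8]1(C)[S:5][O:4][CH:2]=[C:7]1C(F)(F)F`

One class holds both reactions shown: taken from left to right as drawn, either one is a 1,3-dipolar cycloaddition of a sulfine (a thiocarbonyl oxide) to an alkyne.

The 3-methoxyphenyl member and the isobutyl member use the same partner, a terminal alkyne with a trifluoromethyl group on C7 and a hydrogen on C2, and in each the sulfine has a methyl group on C8. The left-hand side of each reaction holds two separate molecules: that alkyne and the sulfine, drawn with a double bond between C8 and S5, a positive charge on S5 and a negative charge on O4. The right-hand side holds one neutral molecule with a ring of five atoms: C8, S5, O4, C2 and C7. Two bonds are new on that side, C8-C7 and O4-C2. C8-S5 drops to a single bond. C7-C2, a triple bond on the left, is a double bond on the right. The drawn charges on S5 and O4 are gone.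

The one group that is changed is the remaining substituent on C8. In the 3-methoxyphenyl member it is the 3-methoxyphenyl ring, bonded through a ring carbon; in the isobutyl member it is the isobutyl group, bonded through its methylene carbon. On the left-hand side this group stands directly on C8, an atom whose bonds change. On the right-hand side it stands on that same atom, which is now a ring carbon that also holds S5 and C7.

Gas phase and electronic energy are common to the four reaction energies; the same structures, those optimised at B3LYP-D3(BJ)/def2-SVP, are used at both levels; both reaction energies are defined alike: the difference between the separate, relaxed molecules of the two sides, with the left-hand side subtracted; a difference of 1.0 kcal/mol or less is too close to call; above that, the lower reaction energy is the more negative or less positive one.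

For the reaction energy at B3LYP-D3(BJ)/def2-SVP the calculation returns -64.9 kcal/mol for the 3-methoxyphenyl member and -67.0 kcal/mol for the isobutyl member; the difference comes to 2.1 kcal/mol, and the lower value belongs to the isobutyl member.

At ωB97M-V/def2-TZVP, -54.4 kcal/mol is computed as the reaction energy of the 3-methoxyphenyl member, -54.2 kcal/mol as that of the isobutyl member: too close to call, the difference being 0.2 kcal/mol.

Subtracting the 3-methoxyphenyl member's reaction energy from the isobutyl member's gives the energy of a formal exchange: the isobutyl member's reaction forwards, the 3-methoxyphenyl member's backwards.

The shifts from B3LYP-D3(BJ)/def2-SVP to ωB97M-V/def2-TZVP are +10.5 kcal/mol (the 3-methoxyphenyl member) and +12.8 kcal/mol (the isobutyl member); that takes the difference from -2.1 kcal/mol to +0.2 kcal/mol: a change of 2.3 kcal/mol.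

Within the class (566 counted pairs from 461 reactions), a reaction energy shifts by 11.6 kcal/mol in the median, a difference by 0.6 kcal/mol (sizes only); eight in ten differences change by 1.8 kcal/mol at most; of 435 pairs with a lower member at B3LYP-D3(BJ)/def2-SVP, that member is still the lower at ωB97M-V/def2-TZVP in 374, the other one in none, and the call is too close in 61; that count includes this pair.

For one more pair from the class, take the difference as it stands at B3LYP-D3(BJ)/def2-SVP and use that value at ωB97M-V/def2-TZVP: eight pairs out of ten stay within 1.8 kcal/mol; the ranking is kept in 374 of 435 ranked pairs; for a single reaction energy the median shift is 11.6 kcal/mol, two times the difference's 0.6 kcal/mol or more; the accuracy of either level is not what these counts test.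

This pair's own difference changes by 2.3 kcal/mol between the two settings, outside the rule's 1.8 kcal/mol; the ranking that can be given at B3LYP-D3(BJ)/def2-SVP, with the isobutyl member lower, is too close to call at ωB97M-V/def2-TZVP.

How often such an estimate holds was counted on some computed cases of the class; for further cases it may hold less often.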